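`O=C[C:2]1=[CH:7][C@H:4](c2ccccc2)[N:3]=[N:1][CH2:5]1>>O=C[C:2](/[CH:7]=[CH:4]\c1ccccc1)=[CH2:5].[N:3]#[N:1]`

`FC(F)[C:2]1=[CH:7][C@@H:4](c2ccccc2)[N:3]=[N:1][CH2:5]1>>FC(F)[C:2](/[CH:7]=[CH:4]\c1ccccc1)=[CH2:5].[N:3]#[N:1]`

The two reactions drawn here belong to one class: read from left to right, each is a retro-Diels-Alder loss of dinitrogen from a 3,6-dihydropyridazine to a diene.

The single change between the two structures, handedness aside, is the group on C2: a formyl group in the formyl member, a difluoromethyl group in the difluoromethyl member. The two reactants are drawn with opposite configurations at C4, but the hand is arbitrary, as mirror images react with the same barrier. Each reactant is a six-membered ring of four carbon atoms and two nitrogen atoms. Going round it from the substituted carbon, C2 is double-bonded to C7, C7 is joined to C4, C4 to N3, N3 is double-bonded to N1, N1 is joined to C5, and C5 is joined to C2, which completes the ring. C4 carries a phenyl ring and one hydrogen; C5 is a methylene carbon. In both members C4-N3 and C5-N1 break, and the two nitrogen atoms leave as dinitrogen, with N1-N3 drawn triple there. No new bond forms between atoms that were apart in the reactant. Within the remaining carbon chain, C4-C7 rises to a double bond, C2-C5 rises to a double bond, and C7-C2 drops to a single bond. The changed group sits on C2, which belongs to neither breaking bond; C2 is directly bonded to C7 and to C5, an atom that loses its bond to nitrogen. The organic product of each member is an open-chain diene, with C5 a terminal methylene carbon, C2 bearing the formyl or difluoromethyl group, and C4 bearing the phenyl ring.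

A gap is called only where it is larger than 1.0 kcal/mol; both levels are asked on one set of geometries, optimised at B3LYP-D3(BJ)/def2-SVP; the zero of both barriers is the reactant at its lowest located minimum; every barrier below is an electronic energy in the gas phase.

The formyl member's barrier stands at 7.7 kcal/mol and the difluoromethyl member's at 9.7 kcal/mol at B3LYP/def2-SVP; between the two lies a gap of 2.0 kcal/mol, the formyl member being the lower.

The formyl member comes to a barrier of 7.0 kcal/mol at B3LYP-D3(BJ)/def2-SVP, the difluoromethyl member to one of 9.3 kcal/mol: the two lie 2.3 kcal/mol apart, and the formyl member has the lower barrier.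

With the change of level the formyl member's barrier moves by -0.7 kcal/mol and the difluoromethyl member's by -0.4 kcal/mol; the gap between the two, counted as the difluoromethyl member's barrier less the formyl member's, changes from +2.0 kcal/mol to +2.3 kcal/mol, by 0.3 kcal/mol.

Taking the counted pairs of the class together, 315 pairs of 253 reactions, by size, the median move is 0.4 kcal/mol for a barrier and 0.3 kcal/mol for a gap, and eight gaps of ten move by 0.8 kcal/mol or less; of the 159 pairs whose gap is called at B3LYP/def2-SVP, the order is kept at B3LYP-D3(BJ)/def2-SVP by 128, turned round by 1 and too close to call for 30; this pair is one of those counted.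

When a further pair of the class is taken up, the gap at B3LYP-D3(BJ)/def2-SVP is estimated as the gap at B3LYP/def2-SVP, plus or minus 0.8 kcal/mol in eight cases of ten; the barriers themselves move somewhat further: 0.4 kcal/mol in the median against 0.3 kcal/mol, less than twice as far; these numbers leave aside how near either level comes to the truth.

Worked on this pair: a move of 0.3 kcal/mol, within the 0.8 kcal/mol that eight of ten keep; the order of the two holds, with the formyl member the lower at B3LYP/def2-SVP as at B3LYP-D3(BJ)/def2-SVP.

How often such an estimate holds was counted on some computed cases of the class; for further cases it may hold less often.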